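`C[C:7](C)(c1ccncc1)[C:3](=[O:9])[N-:6][Cl:5]`

Student: What does swapping the 4-pyridyl group on C7 for a 4-methoxyphenyl group do to this rearrangement?

Tutor: How much of the transition state does that one group on C7 reach? Start from the drawing of the 4-pyridyl member, `C[C:7](C)(c1ccncc1)[C:3](=[O:9])[N-:6][Cl:5]>>C[C:7](C)(c1ccncc1)[N:6]=[C:3]=[O:9].[Cl-:5]`. The second member runs the same way, from `COc1ccc(C(C)(C)C(=O)[N-]Cl)cc1`.

Read the reactant atom by atom. C7 carries two methyl groups and the ring, and it is joined to the carbonyl carbon C3. C3 also holds O9 and N6, and N6 bears the negative charge and Cl5. In the product, C7 is joined to N6, C3-N6 rises to a double bond, and Cl5 has left as chloride. Three bonds are drawn as forming or breaking: C7-N6 forms, C7-C3 breaks and N6-Cl5 breaks. C7 keeps its methyl groups and its ring throughout.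

Now the change itself. In the 4-pyridyl member, a ring nitrogen sits opposite the carbon joined to C7. In the 4-methoxyphenyl member, that ring position carries a methoxy group. So the varied group stands directly on C7, a carbon that gains one bond and loses another in this step. That leaves some open questions. Does the barrier move, and in which direction? Does C7-N6 look different at the saddle point? Do C7-C3 and N6-Cl5 differ as well?

The setting, unless another is named: electronic energy, ωB97M-V/def2-TZVP//B3LYP-D3(BJ)/ma-def2-SVP (with p functions on hydrogen), a conductor-like polarizable continuum model of water, with a barrier measured from the reactant at its lowest located minimum; the geometries were optimised in that medium too. In the calculation, from the 4-pyridyl member to the 4-methoxyphenyl member the barrier in electronic energy above the reactant at its lowest located minimum at ωB97M-V/def2-TZVP//B3LYP-D3(BJ)/ma-def2-SVP (with p functions on hydrogen) in a conductor-like polarizable continuum model of water goes down by 1.6 kcal/mol, from 22.4 kcal/mol to 20.8 kcal/mol.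

Turn now to the two saddle points. Bond orders are Wiberg bond orders in the IAO basis, at B3LYP-D3(BJ)/ma-def2-SVP (with p functions on hydrogen). The changed group stands on C7. The next bond to ask about is C7-N6, the new bond at that carbon. C7-N6 at the transition state of the 4-pyridyl member, 2.23 Å, is shorter than that bond at the transition state of the 4-methoxyphenyl member, 2.28 Å.

What about C7-C3, the bond that C7 gives up, and N6-Cl5, the bond to chlorine? And how far has each bond come? The two members are about the same in the C7-C3 distance, the N6-Cl5 distance, the share of its change in bond order that C7-N6 has made, the share of its change in bond order that C7-C3 has made and the share of its change in bond order that N6-Cl5 has made, all at the transition state. The optimised structures show C7-N6 at 2.23 Å and C7-C3 at 1.82 Å and N6-Cl5 at 2.36 Å at the transition state of the 4-pyridyl member, against C7-N6 at 2.28 Å and C7-C3 at 1.81 Å and N6-Cl5 at 2.35 Å at the transition state of the 4-methoxyphenyl member.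

Within each member, which bond has moved furthest? N6-Cl5 is further along than C7-N6 at the transition state of the 4-pyridyl member, and N6-Cl5 is further along than C7-C3 at the transition state of the 4-pyridyl member. At the transition state of the 4-methoxyphenyl member, C7-N6 is less advanced than N6-Cl5, and at the transition state of the 4-methoxyphenyl member, N6-Cl5 is further along than C7-C3.

Where does the step end once chloride has gone? The reaction energy in electronic energy between the separate, relaxed molecules of the two sides at ωB97M-V/def2-TZVP//B3LYP-D3(BJ)/ma-def2-SVP (with p functions on hydrogen) in a conductor-like polarizable continuum model of water for the 4-pyridyl member, -37.4 kcal/mol, is higher than that for the 4-methoxyphenyl member, -38.6 kcal/mol.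

One last look at the barriers, this time at the level of the geometries. The barrier in electronic energy above the reactant at its lowest located minimum at B3LYP-D3(BJ)/ma-def2-SVP (with p functions on hydrogen) in a conductor-like polarizable continuum model of water for the 4-methoxyphenyl member, 11.5 kcal/mol, is lower than that for the 4-pyridyl member, 13.7 kcal/mol.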